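Which groups sit at the reacting atoms? The drawing settles that: `C1CC([SiH2:3][CH2:6][C:4]#[N:2])C1>>C1CC([SiH2:3][N:2]=[C:4]=[CH2:6])C1`. On the left, Si3 carries two hydrogens and a cyclobutyl ring and is bonded to the methylene carbon C6. C6 in turn carries the cyano group, made of C4 and N2. On the right, Si3 is bonded to N2, and C6 is a methylene end.

Which bonds change? Si3-N2 forms and Si3-C6 breaks. C6-C4 rises to a double bond, and C4-N2, drawn triple on the left, is drawn double on the right. The step drawn here, read from left to right, is a 1,3 shift of silicon from carbon to nitrogen in alpha-silyl nitriles.

What should the climb cost? The forecaster reasoned that silicon could sit bridged between carbon and nitrogen with both partial bonds at once. It reasoned that the main costs would be the cyclic arrangement of the reacting atoms, the partial loss of the triple bond and the stretching of the silicon-carbon bond. The forecaster expected help from the cyano group in spreading negative charge on C6. The forecaster mistakenly thought that the nitrogen lone pair should already point toward silicon, but in the linear nitrile it points outward along the C4-N2 axis, away from silicon.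

Where should the step end? The forecaster reasoned that the product trades a silicon-carbon bond and a nitrile for a silicon-nitrogen bond and a ketenimine. It judged the silicon-nitrogen bond to be the stronger one, but it thought the nitrile more stable than two cumulated double bonds. The forecaster concluded that these effects would almost cancel and that the loss of the nitrile would tip the balance, leaving the product uphill.

How high is the barrier? One convention covers what comes next: unless the sentence names something else, read every energy as electronic energy at ωB97M-V/def2-TZVP on geometries from B3LYP-D3(BJ)/def2-SVP in the gas phase and every barrier as measured from the reactant at its lowest located minimum. The calculation finds a 51.7 kcal/mol barrier at ωB97M-V/def2-TZVP//B3LYP-D3(BJ)/def2-SVP in the gas phase, in electronic energy, above the reactant at its lowest located minimum. The blind forecast of 36.0 kcal/mol for the barrier in electronic energy above the reactant at its lowest located minimum at ωB97M-V/def2-TZVP//B3LYP-D3(BJ)/def2-SVP in the gas phase came out 15.7 kcal/mol too low.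

What becomes of the barrier when the kind of energy changes? The step next faces a 50.1 kcal/mol barrier at ωB97M-V/def2-TZVP//B3LYP-D3(BJ)/def2-SVP in the gas phase, in electronic energy with zero-point energy, above the reactant at its lowest located minimum. One rung on stands a 49.9 kcal/mol barrier at ωB97M-V/def2-TZVP//B3LYP-D3(BJ)/def2-SVP in the gas phase, in enthalpy, above the reactant at its lowest located minimum.

The free energy of activation is the free energy of the saddle point minus that of the reactant, the quantity that governs the rate of the step. Here the saddle point presents a 50.4 kcal/mol barrier at ωB97M-V/def2-TZVP//B3LYP-D3(BJ)/def2-SVP in the gas phase, in free energy (harmonic, 1 atm), above the reactant at its lowest located minimum. The low-mode treatment leaves a 50.5 kcal/mol barrier at ωB97M-V/def2-TZVP//B3LYP-D3(BJ)/def2-SVP in the gas phase, in free energy (low modes after Grimme, 1 atm), above the reactant at its lowest located minimum. The standard state closes the series with a 50.5 kcal/mol barrier at ωB97M-V/def2-TZVP//B3LYP-D3(BJ)/def2-SVP in the gas phase, in free energy (low modes after Grimme, 1 M), above the reactant at its lowest located minimum.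

Where does the step lead? The path ends with a 9.1 kcal/mol reaction energy at ωB97M-V/def2-TZVP//B3LYP-D3(BJ)/def2-SVP in the gas phase, in electronic energy, between the minima at the two ends of the path. The geometry level reports a 7.7 kcal/mol reaction energy at B3LYP-D3(BJ)/def2-SVP in the gas phase, in electronic energy, between the minima at the two ends of the path. The calculation also holds a 9.6 kcal/mol reaction energy at ωB97M-V/def2-TZVP//B3LYP-D3(BJ)/def2-SVP in the gas phase, in electronic energy, between the reactant and the product, each at its lowest located minimum. The blind forecast of 5.0 kcal/mol for the reaction energy in electronic energy between the reactant and the product, each at its lowest located minimum at ωB97M-V/def2-TZVP//B3LYP-D3(BJ)/def2-SVP in the gas phase came out 4.6 kcal/mol too low.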